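Which bonds have to be made and broken in `O=[C:5]=[CH2:2].C[Si](C)(C)[C:4](C)=[C:7]=O>>C[Si](C)(C)[C@:4]1(C)[C:5](=O)[CH2:2][C:7]1=O`, and what sits at the reacting atoms on each side?

The step drawn here, read from left to right, is a [2+2] cycloaddition of two ketenes to a cyclobutane-1,3-dione.

Two bonds have to be made. C2-C7 forms, joining the methylene carbon of the unsubstituted ketene to the carbonyl carbon of the silyl ketene, and C5-C4 forms, joining the carbonyl carbon of the unsubstituted ketene to the substituted carbon of the silyl ketene. No pair of atoms comes apart: C2-C5 drops to a single bond, and C4-C7 drops to a single bond. The unsubstituted ketene `[CH2:2]=[C:5]=O` supplies C2, a methylene end bearing two hydrogens, and C5, which has double bonds to both C2 and an oxygen atom. The silyl ketene `C[C:4](=[C:7]=O)[Si](C)(C)C` supplies C4, which bears a methyl group and a trimethylsilyl group, and C7, which has double bonds to both C4 and the other oxygen atom. The product `C[C:4]1([Si](C)(C)C)[C:5](=O)[CH2:2][C:7]1=O` has a ring running through C4, C5, C2 and C7. In it, the methylene carbon C2 stands between the ketone carbons C5 and C7, and C4 is bonded to the methyl carbon, the silicon atom, C5 and C7.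

One set of geometries, optimised at B3LYP-D3(BJ)/def2-SVP, serves both levels; the comparison is of electronic energies in the gas phase; each reaction energy is taken between the separate, relaxed molecules of the two sides. For this step the calculation gives a reaction energy of -26.6 kcal/mol at B3LYP-D3(BJ)/def2-SVP and of -18.9 kcal/mol at B3LYP-D3(BJ)/def2-TZVP: the reaction energy shifts by +7.7 kcal/mol. Over 52 counted steps of this class, the same change of level shifts the reaction energy by +6.9 kcal/mol in the median, by +6.0 kcal/mol to +8.0 kcal/mol in eight of ten; this step, one of those counted, lies inside that span. On a further step of the class, its reaction energy at B3LYP-D3(BJ)/def2-SVP plus 6.9 kcal/mol stands for the one at B3LYP-D3(BJ)/def2-TZVP, give or take 1.1 kcal/mol, as far as that span reaches from the median; the margin tells how well the one level can stand in for the other in this class, not how accurate either is. This step by the rule: -26.6 kcal/mol plus 6.9 kcal/mol comes to -19.7 kcal/mol; the calculation at B3LYP-D3(BJ)/def2-TZVP has -18.9 kcal/mol; the difference, 0.8 kcal/mol, is inside the margin. With the geometries unchanged, a better level, ωB97M-V/def2-TZVP, gives this step a reaction energy of -25.2 kcal/mol.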